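Notes for later, one step, read forward. The forecaster saw the structures, the bonds that change, the level and the medium, and no number from the calculation. Here is the step as drawn: `O=[C:2]([CH:3]=[N+:4]=[N-:8])[CH2:6]Oc1ccccc1>>[N:8]#[N:4].O=[C:2]=[CH:3][CH2:6]Oc1ccccc1`. Reading the left side: C3 carries the diazo group, bonded to N4, with N8 at the end; N4 has the formal plus charge and N8 the formal minus. C3 is also joined to the carbonyl carbon C2, and C2 holds C6, the methylene carbon with the phenoxy oxygen on it. On the right side N4 and N8 have left as dinitrogen, and C6 sits on C3. C2 keeps its oxygen and ends up with two double bonds, one to that oxygen and one to C3. So two bonds break, C3-N4 and C6-C2, and one forms, C6-C3. C2-C3 rises to a double bond, and N4-N8 ends as the triple bond of dinitrogen. The phenoxy ring comes through untouched.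

The step drawn here, read from left to right, is a Wolff rearrangement.

Now the forecast, from the structures alone. The forecaster reasoned that the carbonyl next to C3 would spread the negative charge of C3 toward oxygen. That should leave the reactant stabilised and the barrier raised. The forecaster thought the phenoxy oxygen would pull electron density away from C6. The forecaster inferred that C6 would migrate less readily than a plain alkyl group. The forecaster judged that both effects would push the barrier upward. For the geometry the forecaster expected the nitrogen to depart ahead of the migration. The forecaster pictured C3-N4 as stretched out from its length in the reactant. The incoming C6-C3 was expected to be still long at that point. The forecaster reasoned that nitrogen loss would be advanced and that the migration would be only partly developed. The forecaster concluded that the transition state would sit in the middle of the path.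

Then the calculation, one question at a time. How high is the climb from the diazo compound? Unless something else is named, an energy here is an electronic energy at ωB97M-V/def2-TZVP on geometries from B3LYP-D3(BJ)/def2-SVP in the gas phase, and a barrier is counted from the minimum at the reactant end of the path. Keeping the structures of the saddle point and of the minima on both sides as B3LYP-D3(BJ)/def2-SVP gave them, the barrier in electronic energy above the minimum at the reactant end of the path in the gas phase is 47.3 kcal/mol at B3LYP-D3(BJ)/def2-SVP, 44.3 kcal/mol at ωB97X-D/6-311+G(d,p), 49.9 kcal/mol at ωB97X-D/def2-SVP, 44.6 kcal/mol at ωB97X-D/def2-TZVP and 39.7 kcal/mol at ωB97M-V/def2-TZVP. The blind forecast of 29.0 kcal/mol for the barrier in electronic energy above the minimum at the reactant end of the path at ωB97M-V/def2-TZVP//B3LYP-D3(BJ)/def2-SVP in the gas phase came out 10.7 kcal/mol too low. For the whole step the calculation has a -34.3 kcal/mol reaction energy in electronic energy between the minima at the two ends of the path at ωB97M-V/def2-TZVP//B3LYP-D3(BJ)/def2-SVP in the gas phase.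

What do the changing bonds look like at the top of the climb? Take the bond between C3 and N4: the optimised structures have a C3-N4 distance of 1.31 Å at the reactant end of the path and a C3-N4 distance of 2.11 Å at the transition state. The forecast of 2.00 Å for C3-N4 came out 0.11 Å too short, which counts as a hit. The new bond comes next, with a C6-C3 distance of 1.51 Å at the product end of the path and a C6-C3 distance of 2.23 Å at the transition state. The forecast of 2.20 Å for C6-C3 came out 0.03 Å too short, which counts as a hit. The remaining bond, the one C6 gives up, has a C6-C2 distance of 1.53 Å at the reactant end of the path and a C6-C2 distance of 1.64 Å at the transition state. C6-C3 at the transition state, 2.23 Å, is longer than C6-C2, 1.64 Å.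

Lengths are one measure, and how far each bond has come is another. By bond order is meant the Wiberg bond order in the IAO basis, by charge the IAO charge, at B3LYP-D3(BJ)/def2-SVP. The three bonds that form or break carry a bond order of 0.18 for C6-C3 at the transition state, a bond order of 0.73 for C6-C2 and a bond order of 0.25 for C3-N4. Next to those stand a bond order of 1.46 for C2-C3 and a bond order of 2.90 for N4-N8. On charge, the calculation has N4 with a charge of 0.26 e at the reactant end of the path and N4 with a charge of 0.03 e at the transition state.

What moves in the crossing itself? The motion comes as a single imaginary frequency of 345i cm-1. C3-N4 makes up 75% of the stretching of the three forming and breaking bonds in the imaginary mode. C6-C3 makes up 18% of the stretching of the three forming and breaking bonds in the imaginary mode, and C6-C2 makes up 6% of the stretching of the three forming and breaking bonds in the imaginary mode.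

Now the course of the path. The path runs in one stage. Along the path C3-N4 changes before C6-C3, and along the path C3-N4 changes before C6-C2. C3-N4 has covered 81% of the way to its product bond order at the transition state. C6-C3 has covered 18% of the way to its product bond order, and C6-C2 has covered 23% of the way to its product bond order. On average the three forming and breaking bonds stand at 41% of their change in bond order. The blind forecast that the transition state would be central holds: the saddle point is central.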